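`C[S@@:7](=[N:2]S(=O)(=O)C1CC1)[C:8](C)(C)[CH3:5]`

We begin at the reactant end of the path, with the sulfur S7 and its three neighbours on the board. Here is the step as drawn: `C[S@@:7](=[N:2]S(=O)(=O)C1CC1)[C:8](C)(C)[CH3:5]>>C[S:7][NH:2]S(=O)(=O)C1CC1.C[C:8](C)=[CH2:5]`. On the left, S7 carries a methyl group, the carbon C8 and a double bond to the nitrogen N2. N2 in turn bears a sulfonyl group, and that sulfonyl group holds a three-membered carbon ring. C8 carries two methyl groups and the carbon C5. C5 is a methyl carbon too, and one of its hydrogens is named H5. On the right stand two molecules. One keeps S7 and N2, now joined by a single bond, with the former H5 bound to N2. The other is an alkene in which C5-C8 rises to a double bond. One bond forms and two break: H5-N2 forms, H5-C5 breaks, C8-S7 breaks. The sulfonyl group and the three-membered ring come through unchanged in the drawing, and so does the methyl group on S7.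

The step drawn here, read from left to right, is a syn elimination of a sulfilimine over five centres, the nitrogen taking the beta hydrogen, giving an alkene and a sulfenamide.

We want to follow H5, C5, N2 and S7 along the path from the reactant end. The bond orders are of Wiberg's kind, in the IAO basis and the charges are IAO charges. Here the level is B3LYP-D3(BJ)/def2-SVP in the gas phase, energies are told in electronic energy and a barrier is measured from the minimum at the reactant end of the path, save where something else is named.

We look at H5 and at C8-S7: once 1% of the stretch of the path in which the bonds change lies behind, the electronic energy at B3LYP-D3(BJ)/def2-SVP in the gas phase has come to 5.4 kcal/mol above the minimum at the reactant end of the path; H5-N2 measures 2.11 Å (bond order 0.04), H5-C5 measures 1.10 Å (0.90), C8-S7 measures 1.99 Å (0.75).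

With H5 on its way from C5 to N2, where does the transition state lie? 68% of the stretch of the path in which the bonds change lies before the transition state. How far have H5-N2, H5-C5 and C8-S7 come there? The three forming and breaking bonds have made 48% of their change in bond order at the transition state, on average: by that measure (under 40% early, over 60% late) it is central; where it lies on the way, in per cent of the stretch, is another measure. With H5 at that place, how high is the climb? The calculation gives a barrier of 17.4 kcal/mol above the minimum at the reactant end of the path, in electronic energy at B3LYP-D3(BJ)/def2-SVP in the gas phase. Beside it stands a barrier of 30.4 kcal/mol above the minimum at the reactant end of the path, in electronic energy at ωB97M-V/def2-TZVP//B3LYP-D3(BJ)/def2-SVP in the gas phase.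

Do H5-C5 and H5-N2 change in concert, or one after the other? Along the path H5-C5 and H5-N2 change together. And at the transition state itself? H5-C5 and H5-N2 are about equally far along at the transition state. Where does C8-S7 stand at that same point, set against the two bonds to H5? At the transition state, C8-S7 is further along than H5-N2, and at the transition state, H5-C5 is less advanced than C8-S7. At what share of the stretch is each of the three bonds half changed? H5-N2 is half changed at 71% of the stretch of the path in which the bonds change, H5-C5 is half changed at 70% of that stretch and C8-S7 is half changed at 59% of that stretch. The path has a single stage.

Next we look at H5-N2, H5-C5 and C8-S7 once more: once 74% of the stretch of the path in which the bonds change lies behind, the electronic energy at B3LYP-D3(BJ)/def2-SVP in the gas phase has come to 15.0 kcal/mol above the minimum at the reactant end of the path; H5-N2 measures 1.27 Å (bond order 0.54), H5-C5 measures 1.44 Å (0.34), C8-S7 measures 2.61 Å (0.20).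

The path goes on beyond the point at 74% of that stretch: the energy there is still 25.4 kcal/mol above the minimum at the product end of the path. Then comes a reaction energy that comes to -10.4 kcal/mol between the minima at the two ends of the path, in electronic energy at B3LYP-D3(BJ)/def2-SVP in the gas phase. A basis as small as def2-SVP describes oxidised sulfur poorly. B3LYP-D3(BJ)/def2-SVP puts this step's reaction energy too low: on the same geometries ωB97M-V/def2-TZVP gives -2.1 kcal/mol.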